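Which bonds have to be made, and which broken, in `COC(=O)[N-:8][N+:9](C)=[CH2:1].CC(C)[C:5]#[CH:3]>>COC(=O)[N:8]1[N:9](C)[CH2:1][C:5](C(C)C)=[CH:3]1`?

The step drawn here, read from left to right, is a 1,3-dipolar cycloaddition of an azomethine imine to an alkyne.

Two bonds form, C1-C5 and N8-C3, and none breaks. C1-N9 drops to a single bond. C5-C3, a triple bond in the alkyne, stands as a double bond in the product.

What does each molecule bring to those bonds? The azomethine imine has its reacting atoms in the chain C1, N9, N8. C1 is a methylene end, double-bonded to N9. N9 carries a formal positive charge and a methyl group. N8 carries a formal negative charge and a methoxycarbonyl group. In the alkyne, C5 bears an isopropyl group, and C3 is the terminal carbon, bearing a hydrogen.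

What ring results? The product is a five-membered ring with the atoms in the order N8, N9, C1, C5, C3, and it carries no formal charge.

As its zero a barrier has the separated molecules; all barriers rest on electronic energies from B3LYP-D3(BJ)/def2-SVP; the geometries are those optimised in the gas phase, and a solvent model enters by single-point energies on them. The barrier of this step is 2.8 kcal/mol in the gas phase, 5.1 kcal/mol in a conductor-like polarizable continuum model of toluene, and the shift is +2.3 kcal/mol. Across the 187 steps counted in this class, the shift of the barrier has +1.7 kcal/mol as its median and +1.0 kcal/mol to +3.0 kcal/mol as the span of eight in ten; this step is one of the counted; it lies within that span. With a further step of the class in view, its barrier in the gas phase plus 1.7 kcal/mol stands for the one in the conductor-like model of toluene, the margin being 1.3 kcal/mol, the farthest that the span runs from its median; the margin speaks of the shift alone and leaves open whether the continuum model is right; the margin of this class is larger than half of its median shift (1.3 kcal/mol against 1.7 kcal/mol): in eight of ten counted steps the barrier shifts the same way, by +1.0 kcal/mol at one end and +3.0 kcal/mol at the other. On the present step 2.8 kcal/mol plus 1.7 kcal/mol comes out at 4.5 kcal/mol; the calculation in the conductor-like model of toluene gives 5.1 kcal/mol; the two lie 0.6 kcal/mol apart, inside the margin; without the 1.7 kcal/mol of the rule the gap is 2.3 kcal/mol.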